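The forecaster could see the drawn reaction and the list of changing bonds; it could see no computed number of any kind. All it had was this: `C([N:5](C)[C@@H]1c2ncccc2CCC1)c1cc(ncc1)N1CCN(C)CC1.[CH2:6]([Cl:1])C(NC)=O>>CNC(=O)[CH2:6][N@@+:5](C)(Cc1ccnc(N2CCN(C)CC2)c1)[C@H]1CCCc2cccnc21.[Cl-:1]`. What happens here is a substitution of halide by a tertiary amine.

Read off the drawing, N5 carries a methyl group, a methylene link to a pyridine ring and a ring carbon of the fused ring system. C6 carries Cl1 and the amide carbonyl carbon. The bond N5-C6 forms and C6-Cl1 breaks. Two neutral molecules go in, and a cation with N5 as its charged centre comes out beside a chloride ion.

What can such a drawing say about the barrier? The forecaster reasoned that separating charge between the partners would push the barrier up. It expected the attraction within the separating ion pair to be the main stabilisation available. The forecaster thought the amide carbonyl would activate C6 and lower the barrier. The amide hydrogen was expected to lean toward the departing chloride. The forecaster reasoned that the large substrate would help to stabilise the charge. The three groups on N5 should get in the way of the attack and raise the barrier. They should also keep the forming bond somewhat long. The forecaster expected C6-Cl1 to be stretched beyond its normal length at the transition state. N5-C6 was expected to remain noticeably longer than a finished ammonium bond. The forecaster judged these effects against each other; it guessed a figure for the barrier and a length for each bond.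

What must be settled now is the height itself. Gas-phase electronic energy is meant, measured from the partners' complex, except where stated. A neural network potential named OrbMol v2 produced both energies and geometries. For this step the calculation gives a 33.8 kcal/mol barrier. The blind forecast of 24.0 kcal/mol for the barrier lies 9.8 kcal/mol under the calculated value. One starting conformer stands behind the barrier.

The next question: has charge moved between the partners at the saddle point? The charges and the Wiberg bond orders are from GFN2-xTB. The substrate has given up charge at the transition state, and the chloroacetamide has taken up charge at the transition state.

How far have the two bonds changed there? The computed structure shows N5-C6 with a bond order of 0.39 at the saddle and C6-Cl1 with a bond order of 0.46.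

That leaves the lengths, and each needs a yardstick from one side of the reaction. The optimised structures have C6-Cl1 of length 1.79 Å at the reactant end of the path and C6-Cl1 at 2.37 Å in the transition structure. As to C6-Cl1, the guess of 2.35 Å for C6-Cl1 is 0.02 Å shorter than the calculated value.

What of the bond that forms? The product has N5-C6 at 1.51 Å at the end of the path, and the saddle point has an N5-C6 distance of 2.02 Å at the saddle point. The guess of 2.05 Å for N5-C6 is 0.03 Å longer than the calculated value. The potential stands in for ωB97M-V with def2-TZVPD.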